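`c1ccc([C:1](=[O:9])[N-:7][N+:8]#[C:5]c2cccnc2)cc1`

Which bonds have to be made and broken, and between which of C1, N7, N8, C5 and O9, when `c1ccc([C:1](=[O:9])[N-:7][N+:8]#[C:5]c2cccnc2)cc1>>c1ccc(-[c:1]2[o:9][c:5](-c3cccnc3)[n:8][n:7]2)cc1` runs from left to right?

The step drawn here, read from left to right, is a ring closure of an N-acyl nitrile imine to a 1,3,4-oxadiazole.

One bond has to be made, C5-O9, and none has to be broken. Read the reactant as an open chain of five atoms: O9 is the carbonyl oxygen on C1, C1 is joined to N7, N7 to N8, and N8 to C5. N7 carries the negative formal charge and N8 the positive one. C5 stands at the end of the chain opposite O9, and as drawn it is a carbon with a triple bond to N8 and a single bond to its substituent. That substituent is a pyridine ring, joined through a carbon one atom removed from the ring nitrogen. C1 bears a phenyl ring, and its double bond goes to O9. The new C5-O9 bond closes a ring of five atoms, with O9 between C1 and C5 and the two nitrogens side by side. In the product, written with localised bonds, C1-O9 drops to a single bond. N7-C1 rises to a double bond. C5-N8 drops to a double bond. Neither nitrogen carries a formal charge in the product.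

As its zero a barrier has the reactant at its lowest located minimum; every structure stays as optimised in the gas phase; a solvent model changes the energy alone; one level serves throughout, B3LYP-D3(BJ)/def2-SVP, and the energies are electronic. This step's barrier is 6.1 kcal/mol in the gas phase and 7.1 kcal/mol in a conductor-like polarizable continuum model of toluene; that makes a shift of +1.0 kcal/mol. With 134 steps of this class counted, a median shift of +0.8 kcal/mol is found, and a span of +0.3 kcal/mol to +1.0 kcal/mol for eight of ten; this step belongs to those counted and lies at the upper edge of that span. Turning to a further step of this class, add 0.8 kcal/mol to its barrier in the gas phase to estimate the one in the conductor-like model of toluene, the margin being 0.5 kcal/mol, the farthest that the span runs from its median; that margin is on the change of medium alone; the margin of this class is larger than half of its median shift (0.5 kcal/mol against 0.8 kcal/mol): in eight of ten counted steps the barrier shifts the same way, by +0.3 kcal/mol at one end and +1.0 kcal/mol at the other. Taking this step as the case, 6.1 kcal/mol plus 0.8 kcal/mol is 6.9 kcal/mol, and the calculation in the conductor-like model of toluene has 7.1 kcal/mol; the gap, 0.2 kcal/mol, lies inside the margin; without the 0.8 kcal/mol of the rule the gap is 1.0 kcal/mol.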